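Which bonds have to be made here, and which broken? Look at the step as drawn: `Cc1cc(C#N)c[c:9]([N:6]=[N+:8]=[N-:1])[n:2]1>>Cc1cc(C#N)c[c:9]2[n:6][n:8][n:1][n:2]12`. N2-N1 forms, and as drawn no bond breaks. Now read the structures with me. The azide chain is attached to C9 through N6, with N8 in the middle and N1 at its end. N2 is the ring nitrogen bonded to C9. What happens when N1 bonds to N2? A new five-membered ring closes through C9, N6, N8, N1 and N2, fused to the six-membered ring that carries the methyl and cyano groups.

As drawn, from left to right, this step is an azide-tetrazole ring closure.

So what is still open? How high is the barrier, where does the product lie against the reactant, and how far do those numbers differ from level to level? The saddle point and the minima on both sides were optimised at B3LYP-D3(BJ)/def2-SVP, and every other level you meet today is a single point on those geometries. Here the level is B3LYP-D3(BJ)/def2-SVP in the gas phase, energies are told in electronic energy and a barrier is measured from the reactant at its lowest located minimum, save where something else is named.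

Start with the barrier. To reach the saddle point, the calculation gives a 20.4 kcal/mol barrier at B3LYP-D3(BJ)/def2-SVP in the gas phase, in electronic energy, above the reactant at its lowest located minimum. And the product? For that end of the path you get a reaction energy of 0.2 kcal/mol at B3LYP-D3(BJ)/def2-SVP in the gas phase, in electronic energy, between the reactant and the product, each at its lowest located minimum.

What about the dispersion term on its own? At B3LYP-D3(BJ)/def2-SVP, in electronic energy, the D3(BJ) dispersion term moves the barrier, counted from the reactant at its lowest located minimum, by 0.8 kcal/mol: the two values count as about the same. Spelled out, that second value is a 21.2 kcal/mol barrier at B3LYP/def2-SVP//B3LYP-D3(BJ)/def2-SVP in the gas phase, in electronic energy, above the reactant at its lowest located minimum. The product end of that path comes with a reaction energy of 1.3 kcal/mol at B3LYP/def2-SVP//B3LYP-D3(BJ)/def2-SVP in the gas phase, in electronic energy, between the reactant and the product, each at its lowest located minimum.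

Now change the basis set. What do you find? The saddle point now stands at an 18.4 kcal/mol barrier at B3LYP/6-31G(d)//B3LYP-D3(BJ)/def2-SVP in the gas phase, in electronic energy, above the reactant at its lowest located minimum. For the product you find a reaction energy of -2.0 kcal/mol at B3LYP/6-31G(d)//B3LYP-D3(BJ)/def2-SVP in the gas phase, in electronic energy, between the reactant and the product, each at its lowest located minimum. Set that beside our starting level: with B3LYP-D3(BJ)/def2-SVP as the reference, B3LYP/6-31G(d)//B3LYP-D3(BJ)/def2-SVP gives a barrier, counted from the reactant at its lowest located minimum, that is 2.0 kcal/mol lower, in electronic energy in the gas phase.

Finally, take another functional on the first basis set. What does it give? The calculation has a 21.7 kcal/mol barrier at ωB97X-D/def2-SVP//B3LYP-D3(BJ)/def2-SVP in the gas phase, in electronic energy, above the reactant at its lowest located minimum. The product end comes out with a reaction energy of -3.7 kcal/mol at ωB97X-D/def2-SVP//B3LYP-D3(BJ)/def2-SVP in the gas phase, in electronic energy, between the reactant and the product, each at its lowest located minimum. And the shift for this last level? With B3LYP-D3(BJ)/def2-SVP as the reference, ωB97X-D/def2-SVP//B3LYP-D3(BJ)/def2-SVP gives a barrier, counted from the reactant at its lowest located minimum, that is 1.3 kcal/mol higher, in electronic energy in the gas phase.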